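The bonds to make and break, in `C=[CH:9][N@@H+:8](C)[O-:7]>>C=[CH:9][O:7][NH:8]C`, are C9-O7 and N8-C9. This step is classed by the bonds that change in it: a carbon-oxygen bond forms and a carbon-nitrogen bond breaks; the other members are steps that start from one molecule, taken from a public data set and computed anew, that share this pattern. Membership goes by the changing bonds and by which of them share an atom, not by what else the molecule bears; the largest member has 10 non-hydrogen atoms.

Note to self, start with the drawing. The reactant is one neutral molecule with two formal charges on neighbouring atoms: plus on N8, minus on O7. N8 has four neighbours as drawn: O7, C9, a methyl group and a hydrogen. All four are different, and the drawing specifies the configuration, making N8 a stereocentre. O7 has N8 as its one neighbour and carries no hydrogen. C9 is the inner carbon of a vinyl group: it bears one hydrogen, has a double bond to the methylene end, and has a single bond to N8. In the reactant, O7 and C9 are not bonded to each other; N8 stands between them. Both reacting bonds therefore involve C9, which exchanges N8 for O7 as its partner.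

In the product, C9-O7 is the new bond and the vinyl group stands on oxygen. O7 now bears C9 as well as N8 and has no formal charge. N8-C9 is lost, leaving N8 with three neighbours, no formal charge and no stereocentre. The product is a neutral open chain.

One level throughout, B3LYP-D3(BJ)/def2-SVP, geometries and harmonic frequencies included; 298.15 K, an ideal gas at 1 atm; in this class one molecule passes through the saddle point; each barrier is taken from the minimum at the reactant end of the path. From electronic to Gibbs free energy a barrier adds three changes: zero-point energy, thermal enthalpy, and entropy times minus the temperature. For this step the calculation gives 29.3 kcal/mol in electronic energy and 27.6 kcal/mol in free energy: its correction is -1.7 kcal/mol. Counted over 137 of the class's steps, the correction has a median of -2.3 kcal/mol; the middle four fifths reach from -3.4 kcal/mol to -0.6 kcal/mol; the step told here lies inside that range. The rule to carry over: electronic barrier less 2.3 kcal/mol gives the barrier in free energy, within 1.7 kcal/mol for at least four in five counted steps. Tried on this step: 29.3 kcal/mol with 2.3 kcal/mol taken off comes to 27.0 kcal/mol; the calculation gives 27.6 kcal/mol: 0.6 kcal/mol off, inside the margin.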